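`C[C:9](/[CH:6]=[N:3]/c1ccc(C(F)(F)F)cc1)=[N+:1]=[N-:4]`

Which bonds among N1, N4, N3, C6 and C9 have to be made and broken in `C[C:9](/[CH:6]=[N:3]/c1ccc(C(F)(F)F)cc1)=[N+:1]=[N-:4]>>C[c:9]1[cH:6][n:3](-c2ccc(C(F)(F)F)cc2)[n:4][n:1]1`?

The step drawn here, read from left to right, is a ring closure of an alpha-diazoimine to a 1,2,3-triazole.

What does the reactant hold at these atoms? In `C[C:9](/[CH:6]=[N:3]/c1ccc(C(F)(F)F)cc1)=[N+:1]=[N-:4]`, C9 carries a methyl group and the diazo unit, whose inner nitrogen N1 has a formal positive charge and whose terminal nitrogen N4 has a formal negative charge. C9 is also joined to C6, a carbon with one hydrogen. C6 is double-bonded to the imine nitrogen N3, and N3 bears a phenyl ring with a trifluoromethyl group para to that nitrogen.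

Which bond is made, and which is broken? N3-N4 forms, joining the imine nitrogen to the terminal diazo nitrogen. No bond breaks outright. N3-C6 and N1-C9 each drop to a single bond, and C6-C9 gains double-bond character.

What is new in the product? In `C[c:9]1[cH:6][n:3](-c2ccc(C(F)(F)F)cc2)[n:4][n:1]1`, the new bond closes a five-membered ring of C9, C6, N3, N4 and N1. N3 now bears the substituted phenyl ring as a ring nitrogen with three bonds, C6 bears its hydrogen, and C9 bears its methyl group. N1 and N4 now bear their ring neighbours alone, each formally neutral.

Both barriers count from the minimum at the reactant end of the path, at B3LYP-D3(BJ)/def2-SVP in the gas phase, with geometries and harmonic frequencies of that level; in this class one molecule passes through the saddle point. A barrier with zero-point energy is the electronic barrier plus the change in the energy that vibrations retain at absolute zero. For this step the calculation gives 6.9 kcal/mol in electronic energy and 6.6 kcal/mol with zero-point energy: its correction is -0.3 kcal/mol. 38 of this class's steps give a median correction of -0.2 kcal/mol; their middle four fifths span -0.3 kcal/mol to -0.1 kcal/mol; the step told here lies at the lower end of that range. For a further step of the class: its electronic barrier less 0.2 kcal/mol, margin 0.1 kcal/mol: enough in at least four of five counted steps. 6.9 kcal/mol less 0.2 kcal/mol leaves 6.7 kcal/mol; computed: 6.6 kcal/mol; the gap, 0.1 kcal/mol, lies inside the margin.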